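Start with what stands on the reacting atoms. In `C[S:4]C` the sulfur S4 carries two methyl groups. In `N#C[CH2:5][Br:1]` the methylene carbon C5 carries two hydrogens, the bromine Br1 and the cyano group. Both molecules are neutral as drawn.

The step as drawn is `C[S:4]C.N#C[CH2:5][Br:1]>>C[S+:4](C)[CH2:5]C#N.[Br-:1]`. The step drawn here, read from left to right, is a bimolecular alkylation of a sulfide by an alkyl halide to a sulfonium salt.

Which bonds change? S4-C5 forms and C5-Br1 breaks. On the right of the arrow S4 carries three carbons and a formal positive charge, and Br1 stands alone as a bromide anion. Two neutral molecules have become two ions.

What would the structures alone lead one to expect of the barrier? The forecaster reasoned that a primary carbon like C5 should be open to attack opposite Br1. It reasoned that the neighbouring cyano group should lower the barrier against that of a plain alkyl bromide. The forecaster thought that bromide should leave easily. It expected a soft sulfide to suit a soft carbon centre.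

What might the energy of the whole step be? The forecaster argued that solvation of the two ions should roughly offset the cost of separating charge. It thought that replacing the carbon-bromine bond by a weaker sulfur-carbon bond would add to that cost. The cyano group was thought to destabilise the cation slightly. The forecaster concluded that the products should lie slightly below the reactants.

How high is the climb, then? What follows is electronic energy at ωB97M-V/def2-TZVP on geometries from B3LYP-D3(BJ)/ma-def2-SVP (with p functions on hydrogen) in a conductor-like polarizable continuum model of acetonitrile wherever nothing else is named, with each barrier counted from the separated molecules; the geometries were optimised in that medium too. The calculation gives an 18.0 kcal/mol barrier in electronic energy above the separated molecules at ωB97M-V/def2-TZVP//B3LYP-D3(BJ)/ma-def2-SVP (with p functions on hydrogen) in a conductor-like polarizable continuum model of acetonitrile. The blind forecast of 13.0 kcal/mol for the barrier in electronic energy above the separated molecules at ωB97M-V/def2-TZVP//B3LYP-D3(BJ)/ma-def2-SVP (with p functions on hydrogen) in a conductor-like polarizable continuum model of acetonitrile came out 5.0 kcal/mol too low.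

Does the answer depend on the kind of energy quoted? Zero-point energy is the vibrational energy that molecules keep even at absolute zero. With zero-point energy the saddle point has an 18.3 kcal/mol barrier in electronic energy with zero-point energy above the separated molecules at ωB97M-V/def2-TZVP//B3LYP-D3(BJ)/ma-def2-SVP (with p functions on hydrogen) in a conductor-like polarizable continuum model of acetonitrile. Enthalpy comes next, with an 18.4 kcal/mol barrier in enthalpy above the separated molecules at ωB97M-V/def2-TZVP//B3LYP-D3(BJ)/ma-def2-SVP (with p functions on hydrogen) in a conductor-like polarizable continuum model of acetonitrile. Free energy is the next kind, and here the step has a 28.6 kcal/mol barrier in free energy (harmonic, 1 atm) above the separated molecules at ωB97M-V/def2-TZVP//B3LYP-D3(BJ)/ma-def2-SVP (with p functions on hydrogen) in a conductor-like polarizable continuum model of acetonitrile. The treatment of the low modes brings a 29.5 kcal/mol barrier in free energy (low modes after Grimme, 1 atm) above the separated molecules at ωB97M-V/def2-TZVP//B3LYP-D3(BJ)/ma-def2-SVP (with p functions on hydrogen) in a conductor-like polarizable continuum model of acetonitrile. The standard state is the remaining choice, and the harmonic treatment has a 26.7 kcal/mol barrier in free energy (harmonic, 1 M) above the separated molecules at ωB97M-V/def2-TZVP//B3LYP-D3(BJ)/ma-def2-SVP (with p functions on hydrogen) in a conductor-like polarizable continuum model of acetonitrile. The low modes after Grimme give a 27.6 kcal/mol barrier in free energy (low modes after Grimme, 1 M) above the separated molecules at ωB97M-V/def2-TZVP//B3LYP-D3(BJ)/ma-def2-SVP (with p functions on hydrogen) in a conductor-like polarizable continuum model of acetonitrile.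

What do other levels of theory make of the same structures? Keeping the structures of the saddle point and of the minima on both sides as B3LYP-D3(BJ)/ma-def2-SVP (with p functions on hydrogen) gave them, the barrier in electronic energy above the separated molecules in a conductor-like polarizable continuum model of acetonitrile is 9.2 kcal/mol at B3LYP-D3(BJ)/ma-def2-SVP (with p functions on hydrogen), 8.9 kcal/mol at B3LYP-D3(BJ)/def2-TZVP, 16.5 kcal/mol at M06-2X/def2-TZVP and 18.0 kcal/mol at ωB97M-V/def2-TZVP.

And what does the surrounding medium do to the barrier? The first comparison is this: going from the gas phase to a conductor-like polarizable continuum model of dichloromethane at B3LYP-D3(BJ)/ma-def2-SVP (with p functions on hydrogen), both on the geometries optimised in a conductor-like polarizable continuum model of acetonitrile, in electronic energy, lowers the barrier, counted from the separated molecules, by 6.2 kcal/mol. A second medium comes next: going from the gas phase to a conductor-like polarizable continuum model of acetonitrile at B3LYP-D3(BJ)/ma-def2-SVP (with p functions on hydrogen), both on the geometries optimised in a conductor-like polarizable continuum model of acetonitrile, in electronic energy, lowers the barrier, counted from the separated molecules, by 7.1 kcal/mol. The third closes the series: going from the gas phase to a conductor-like polarizable continuum model of water at B3LYP-D3(BJ)/ma-def2-SVP (with p functions on hydrogen), both on the geometries optimised in a conductor-like polarizable continuum model of acetonitrile, in electronic energy, lowers the barrier, counted from the separated molecules, by 7.2 kcal/mol.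

Where does the step lead? The path ends with a -8.9 kcal/mol reaction energy in electronic energy between the minima at the two ends of the path at ωB97M-V/def2-TZVP//B3LYP-D3(BJ)/ma-def2-SVP (with p functions on hydrogen) in a conductor-like polarizable continuum model of acetonitrile. Its companion is a -8.7 kcal/mol reaction energy in electronic energy between the minima at the two ends of the path at B3LYP-D3(BJ)/ma-def2-SVP (with p functions on hydrogen) in a conductor-like polarizable continuum model of acetonitrile. The step also has a -4.5 kcal/mol reaction energy in electronic energy between the separate, relaxed molecules of the two sides at ωB97M-V/def2-TZVP//B3LYP-D3(BJ)/ma-def2-SVP (with p functions on hydrogen) in a conductor-like polarizable continuum model of acetonitrile. The blind forecast of -4.0 kcal/mol for the reaction energy in electronic energy between the separate, relaxed molecules of the two sides at ωB97M-V/def2-TZVP//B3LYP-D3(BJ)/ma-def2-SVP (with p functions on hydrogen) in a conductor-like polarizable continuum model of acetonitrile came out 0.5 kcal/mol too high, which counts as a hit.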